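Here is the problem as we set it on the board. Take the fragmentation `[H]/N=[C:8](/C)[C:3](=C)/[CH:1]=[CH:9]\[OH:2]>>[H]/N=[CH:8]/C.C=[C:3]=[CH:1][CH:9]=[O:2]`. We want the barrier above the reactant, and the three distances C8-H2, O2-H2 and C8-C3 at the transition state. Bond orders (Wiberg, IAO basis) and IAO charges are ours, at B3LYP-D3(BJ)/def2-SVP on the geometries of the RGD1 data set. The saddle point and the energies are that set's own: electronic energies at B3LYP-D3/TZVP in the gas phase, each side as the set optimised it, each molecule on its own. The set assigned the saddle point to this reaction with a trained classifier, and it reports no path followed from it at a DFT level.

Let us read the structures. In the reactant the hydroxyl oxygen O2 carries H2 and is bonded to C9, C9 is drawn with a double bond to C1, C1 is bonded to C3, and C3 is bonded to the imine carbon C8. In the products C8 carries the former H2, and the other fragment holds C3, C1, C9 and O2. So C8-H2 forms, while O2-H2 breaks and C8-C3 breaks. As drawn, C9-O2 rises to a double bond, C9-C1 drops to a single bond, and C3-C1 rises to a double bond. The reacting atoms H2, O2, C9, C1, C3 and C8 form a ring of six atoms at the transition state.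

What would one say from the structures alone? The forecaster reasoned that turning the enol into a carbonyl group should help, and it reasoned that making cumulated double bonds and giving up the conjugation of the reactant should cost. It expected a barrier of the usual size for such hydrogen-transfer fragmentations, somewhat reduced by the enol. The forecaster pictured H2 roughly between O2 and C8, a little closer to the oxygen. It thought that C8-C3 should be the weakest link and should be strongly stretched.

Now the height. The calculation gives a barrier above the reactant that comes to 60.4 kcal/mol. On that energy: the blind forecast of 37.0 kcal/mol for the barrier came out 23.4 kcal/mol too low. The two sides differ by a reaction energy of 22.3 kcal/mol, and the way back has a reverse barrier above the separate products that comes to 38.1 kcal/mol.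

Next, where do the atoms sit? The optimised saddle point has 1.29 Å for C8-H2 and 1.34 Å for O2-H2 and 2.11 Å for C8-C3 at the transition state. The forecast of 1.42 Å for C8-H2 came out 0.13 Å too long, which counts as a hit. For the carbon-carbon bond that breaks, the forecast of 2.12 Å for C8-C3 came out 0.01 Å too long, which counts as a hit.

How far has each bond changed? In bond-order terms, C8-H2 has made 53% of its change in bond order, O2-H2 has made 59% of its change in bond order, and C8-C3 has made 63% of its change in bond order.

Answer: a barrier of 60.4 kcal/mol above the reactant at B3LYP-D3/TZVP; C8-H2 at 1.29 Å and O2-H2 at 1.34 Å and C8-C3 at 2.11 Å at the transition state.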